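Look at the reactant, `C=[C:4](C)[C:6]([C-:2]=[NH2+:3])=[CH2:1]`, and put yourself in the forecaster's seat. The forecaster thought at once of the formal charges: the negative carbon beside the positive nitrogen should push its electron pair toward C6. It reasoned that C6 could take up that push only by giving up one substituent. The forecaster pictured the migrating carbon bridging its old and its new partner in a three-centre arrangement.

What do the drawn structures themselves tell you? The product is `C=[C:4](C)[CH2:1][C:6]#[C:2][NH2:3]`. C1-C4 forms and C4-C6 breaks. C1, C4 and C6 make up a ring of three atoms at the transition state. The formal charges on C2 and N3 are gone in the product, C2-C6 has become a triple bond, C2-N3 and C1-C6 have become single bonds, and C1 is a saturated methylene there.

How high did the forecaster put the barrier? The forecaster argued that such a bridged arrangement should be costly, since the migrating vinylic carbon would have to keep its own pi system while partly bonded to two centres. It reasoned that the change at C6 from trigonal toward linear should add further cost. Against that, the forecaster held that the removal of the charges and the direct push from the negative carbon would bring the cost down. From those opposed reasons the forecaster guessed its barrier.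

And the geometry? The forecaster expected the forming bond to be still long and the breaking bond to be noticeably stretched. It thought that making and breaking would be comparably advanced, and that the release of energy would shift the structure only modestly toward the reactant. On position, the guess was therefore a central transition state.

Now to the calculation, geometry first. The saddle point shows 1.88 Å for C1-C4 and 1.56 Å for C4-C6 at the transition state. How far has each bond changed there? You need a convention for that: by bond order is meant the Wiberg bond order in the IAO basis, by charge the IAO charge, at B3LYP-D3(BJ)/def2-SVP on the data set's geometries. On that scale C1-C4 stands at 51% of its change in bond order at the transition state, and C4-C6 stands at 23% of its change in bond order. Making thus runs ahead of breaking, whereas the forecaster expected the two to be comparably advanced. For the pair, on average the two forming and breaking bonds stand at 37% of their change in bond order.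

Next the energies, and again a convention comes before them: energies are given in electronic energy at B3LYP-D3/TZVP in the gas phase, unless something else is named, and a barrier is counted from the reactant as the data set optimised it on its own. The energies are the RGD1 data set's own, at B3LYP-D3/TZVP; the set assigned the saddle point to this reaction with a trained classifier and reports no path followed from it at a DFT level; bond orders and charges are ours, at B3LYP-D3(BJ)/def2-SVP on the data set's geometries. For the forward step the calculation gives a 47.6 kcal/mol barrier in electronic energy at B3LYP-D3/TZVP in the gas phase (above the reactant as the data set optimised it on its own). Between the two sides it gives a reaction energy of -10.8 kcal/mol in electronic energy at B3LYP-D3/TZVP in the gas phase (between the molecules of the two sides, each as the data set optimised it on its own). For the way back it gives a reverse barrier of 58.4 kcal/mol in electronic energy at B3LYP-D3/TZVP in the gas phase (above the product as the data set optimised it on its own).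

So you can take the guesses one by one. On the forming bond: the blind forecast of 2.15 Å for C1-C4 at the transition state came out 0.27 Å too long. On the breaking bond: the forecast of 1.90 Å for C4-C6 came out 0.34 Å too long. On where the saddle point stands: the blind forecast that the transition state would be central does not hold: the saddle point is early. On the height: the blind forecast of 31.0 kcal/mol for the barrier in electronic energy at B3LYP-D3/TZVP in the gas phase (above the reactant as the data set optimised it on its own) came out 16.6 kcal/mol too low.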